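Question: for the step `C/[C:6](N)=[CH:2]/O[C:7](=O)[CH3:5]>>C[C:6](N)([C@H:2]1O[C:7]1=O)[CH3:5]`, what separates its barrier between two kinds of calculation on one set of geometries, where does that gap stand among the steps of its class, and what allowance does a next step of the class call for?

By its class are meant the steps of two public data sets, computed anew, that share its pattern of bonds formed, broken and changed in order between the same elements.

In the reactant, a carbon-carbon double bond joins C6 and C2. C6 carries an amino group and a methyl group that takes no part in the change. C2 carries one hydrogen and the ester oxygen. That oxygen leads on to C7, the carbonyl carbon of an acetate group, and C7 bears the carbonyl oxygen and the methyl carbon C5. The reactant is thus an open-chain enol acetate with an amino group on the other end of its double bond.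

Four carbons react: C5, C6, C2 and C7. Two bonds form and one breaks. C5-C7 breaks, and C5-C6 forms, so the methyl carbon C5 changes partner from C7 to C6 and keeps its three hydrogens. C7-C2 forms, which joins the carbonyl carbon to the carbon that holds the ester oxygen. C6-C2 drops to a single bond. At the saddle point, C5, C6, C2 and C7 form a ring of four atoms.

New in the product is a three-membered lactone ring made up of C2, the former ester oxygen and C7, with C7 as its carbonyl carbon. C6 now bears two methyl groups beside its amino group, and C2 is drawn as a stereocentre.

On geometries from B3LYP-D3(BJ)/def2-SVP throughout: electronic energies in the gas phase, with barriers from the minimum at the reactant end of the path.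

Between B3LYP/def2-SVP and B3LYP-D3(BJ)/def2-SVP this step's barrier moves by -2.2 kcal/mol: from 93.7 kcal/mol to 91.5 kcal/mol.

Its class, 256 steps computed alike, has a median of -0.5 kcal/mol for that change, with eight of ten from -1.8 kcal/mol to +0.2 kcal/mol: this step lies under the lower end of that span.

A small median move, -0.5 kcal/mol: what counts on a next step of this class computed alike is the allowance, 1.3 kcal/mol around the barrier at B3LYP/def2-SVP with the median added: it held in eight of ten or more of these steps.

On this step itself 93.7 kcal/mol with the median added gives 93.2 kcal/mol, 1.7 kcal/mol from the 91.5 kcal/mol at B3LYP-D3(BJ)/def2-SVP: outside that allowance; taken as it is, the barrier at B3LYP/def2-SVP misses that at B3LYP-D3(BJ)/def2-SVP by 2.2 kcal/mol; this step is itself among the 256 steps counted.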